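Look at what sits on the reacting atoms in `O=c1o[c:8](-c2ccccc2)[cH:9][cH:3][cH:7]1.C[C:4]#[CH:2]>>C[C:4]1=[CH:2][C@:8]2(c3ccccc3)OC(=O)[C@H:7]1[CH:3]=[CH:9]2`. C8 carries the phenyl group and the ring oxygen, and C7 stands next to the carbonyl carbon of the ring. On the alkyne, C4 carries the methyl group and C2 carries only a hydrogen. The step drawn here, read from left to right, is a Diels-Alder reaction of a 2-pyrone with an alkyne. C7-C4 and C8-C2 are the two new bonds, and they join the alkyne across the ring. Within the old ring, C7-C3 and C9-C8 drop to single bonds, and C3-C9 rises to a double bond, while in the alkyne C2-C4 drops from a triple to a double bond.

How high a barrier should you look for? The forecaster reasoned that the ring would have to sacrifice its delocalization on the way to the transition state. It also thought propyne a poor electronic match, since the alkyne would bring no electron-withdrawing group. It expected both to push the barrier up.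

And the energy of the whole step? The forecaster reasoned that two sigma bonds replacing two pi bonds should take the step downhill. It expected the lost ring delocalization and the bridged product to temper that gain.

Now for the numbers, and you need the ground rules for them: unless something else is named, an energy here is an electronic energy at ωB97M-V/def2-TZVP on geometries from B3LYP-D3(BJ)/def2-SVP in the gas phase, and a barrier is counted from the separated molecules. The calculation arrives at a barrier of 23.7 kcal/mol in electronic energy above the separated molecules at ωB97M-V/def2-TZVP//B3LYP-D3(BJ)/def2-SVP in the gas phase. The blind forecast of 27.0 kcal/mol for the barrier in electronic energy above the separated molecules at ωB97M-V/def2-TZVP//B3LYP-D3(BJ)/def2-SVP in the gas phase lies 3.3 kcal/mol over the calculated value.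

From where do you count? Take the complex of the two partners as your starting point. You then meet a barrier of 29.0 kcal/mol in electronic energy above the complex of the two partners at ωB97M-V/def2-TZVP//B3LYP-D3(BJ)/def2-SVP in the gas phase.

Now keep the structures and change the method. Keeping the structures of the saddle point and of the minima on both sides as B3LYP-D3(BJ)/def2-SVP gave them, the barrier in electronic energy above the separated molecules in the gas phase is 20.9 kcal/mol at B3LYP-D3(BJ)/def2-SVP, 29.6 kcal/mol at B3LYP/6-31G(d), 24.0 kcal/mol at B3LYP-D3(BJ)/def2-TZVP, 21.4 kcal/mol at M06-2X/6-31G(d) and 23.7 kcal/mol at ωB97M-V/def2-TZVP. Take the level of the geometries as your reference. In electronic energy in the gas phase, the change from B3LYP-D3(BJ)/def2-SVP to B3LYP/6-31G(d)//B3LYP-D3(BJ)/def2-SVP raises the barrier, counted from the separated molecules, by 8.7 kcal/mol, and in electronic energy in the gas phase, the change from B3LYP-D3(BJ)/def2-SVP to B3LYP-D3(BJ)/def2-TZVP//B3LYP-D3(BJ)/def2-SVP raises the barrier, counted from the separated molecules, by 3.1 kcal/mol. For the remaining functional, in electronic energy in the gas phase, the change from B3LYP-D3(BJ)/def2-SVP to M06-2X/6-31G(d)//B3LYP-D3(BJ)/def2-SVP moves the barrier, counted from the separated molecules, by 0.5 kcal/mol, which counts as about the same.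

What happens when you surround the molecules with a continuum? Going from the gas phase to a conductor-like polarizable continuum model of acetonitrile at B3LYP-D3(BJ)/def2-SVP, in electronic energy, raises the barrier, counted from the separated molecules, by 1.8 kcal/mol, and going from the gas phase to the SMD (solvation model based on density) continuum model of acetonitrile at B3LYP-D3(BJ)/def2-SVP, in electronic energy, raises the barrier, counted from the separated molecules, by 2.0 kcal/mol. And with toluene in place of acetonitrile? Going from the gas phase to a conductor-like polarizable continuum model of toluene at B3LYP-D3(BJ)/def2-SVP, in electronic energy, moves the barrier, counted from the separated molecules, by 1.0 kcal/mol, which counts as about the same, and going from the gas phase to the SMD (solvation model based on density) continuum model of toluene at B3LYP-D3(BJ)/def2-SVP, in electronic energy, raises the barrier, counted from the separated molecules, by 1.5 kcal/mol.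

Where does the step lead? The path yields a reaction energy in electronic energy between the minima at the two ends of the path at ωB97M-V/def2-TZVP//B3LYP-D3(BJ)/def2-SVP in the gas phase that comes to -30.1 kcal/mol. You get a reaction energy in electronic energy between the minima at the two ends of the path at B3LYP-D3(BJ)/def2-SVP in the gas phase that comes to -23.9 kcal/mol. You also find a reaction energy in electronic energy between the separate, relaxed molecules of the two sides at ωB97M-V/def2-TZVP//B3LYP-D3(BJ)/def2-SVP in the gas phase that comes to -35.4 kcal/mol. The blind forecast of -22.0 kcal/mol for the reaction energy in electronic energy between the separate, relaxed molecules of the two sides at ωB97M-V/def2-TZVP//B3LYP-D3(BJ)/def2-SVP in the gas phase lies 13.4 kcal/mol over the calculated value.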